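`OC/[CH:7]=[CH:5]/[CH2:6][O:4][CH:8]=[CH2:9]`

C9-C7 has to be made and O4-C6 has to be broken in `OC/[CH:7]=[CH:5]/[CH2:6][O:4][CH:8]=[CH2:9]>>OC[C@@H:7]([CH2:9][CH:8]=[O:4])[CH:5]=[CH2:6]`. As drawn, from left to right, this step is a Claisen-type [3,3]-sigmatropic rearrangement of an allyl vinyl or allyl aryl ether, sulfide or amine. The reactant is an open-chain ether. On one side, O4 carries a vinyl group, in which C8 is double-bonded to the methylene end C9; on the other, it carries the methylene carbon C6. C6 is attached to C5, and C5-C7 is a trans double bond, with one hydrogen and a hydroxymethyl group on C7. The product is an aldehyde with C8 as its carbonyl carbon: C8-O4 rises to a double bond and C9-C8 drops to a single bond. At the other end of the chain, C6-C5 rises to a double bond and C5-C7 drops to a single bond, giving a vinyl group on C7. In the product C7 is a stereocentre, bearing hydrogen, hydroxymethyl, that vinyl group and the methylene carbon C9. The structures are the gas-phase ones throughout, and a solvent model is laid on them in single-point calculations; each barrier stands above the reactant at its lowest located minimum; all barriers rest on electronic energies from B3LYP-D3(BJ)/def2-SVP. This step's barrier is 28.9 kcal/mol in the gas phase and 27.4 kcal/mol in a conductor-like polarizable continuum model of acetonitrile: a change of -1.5 kcal/mol. Looking at all 2,229 counted steps of this class, the shift of the barrier has -1.2 kcal/mol as its median and -2.1 kcal/mol to -0.2 kcal/mol as the span of eight in ten; this step belongs to those counted and lies within that span. When a further step of the class is taken up, to get the barrier in the conductor-like model of acetonitrile, take 1.2 kcal/mol off the one in the gas phase; the margin that goes with the estimate is 1.0 kcal/mol (so far does the span reach from its median); the margin is as wide as the shift scatters in the class and says nothing of a model's accuracy; with 1.0 kcal/mol of margin on 1.2 kcal/mol, eight cases of ten share the sign of the shift, while its size runs from -2.1 kcal/mol to -0.2 kcal/mol. On the present step 28.9 kcal/mol less 1.2 kcal/mol comes out at 27.7 kcal/mol, and the calculation in the conductor-like model of acetonitrile has 27.4 kcal/mol; the two lie 0.3 kcal/mol apart, inside the margin; the barrier in the gas phase, left as it is, lies 1.5 kcal/mol from the value computed in the conductor-like model of acetonitrile.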